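Which of the two new bonds is the shorter at the saddle point, and how high does that transition state stand?

Let us put the step on the board: `O=C1c2c(C(CC=C)(C(N1c1ccc(cc1)Cl)=O)C[CH:4]=[CH2:3])cccc2.[N+:8](#[C:5]c1ccc(cc1)F)[O-:1]>>C1([C@@](C[C@@H:4]2[O:1][N:8]=[C:5]([CH2:3]2)c2ccc(cc2)F)(c2c(C(N1c1ccc(Cl)cc1)=O)cccc2)CC=C)=O`. Read left to right, the step is a cycloaddition of a nitrile oxide to a terminal alkene.

We read the structures. The substrate holds a six-membered ring in which two carbonyl groups flank a nitrogen, and that nitrogen carries a chlorophenyl group. One ring carbon bears two allyl arms, and only one arm takes part as drawn. In that arm, C3 is the terminal carbon, bearing only hydrogens, and C4 bears the methylene that links it to the ring carbon. In the fluorophenyl nitrile oxide, C5 carries the aryl ring, N8 stands between C5 and O1, and O1 is the terminal atom with the formal negative charge. We need C3-C5 and C4-O1 to form. C3-C4 drops to a single bond. C5-N8 is a triple bond in the reactant and a double bond in the product. The product holds a new five-membered ring. Behind structures and energies stands a neural network potential named OrbMol v2. The potential imitates ωB97M-V with def2-TZVPD. A small network taught on related steps at the potential's target DFT level corrected both geometries and energies.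

Now we ask of the saddle point: how long are the two new contacts, how much bonding do they carry, and what do the bonds of the partners look like there? The optimised structure has 2.17 Å for C3-C5 and 2.27 Å for C4-O1 at the saddle. Beside these we write C3-C5 measuring 1.51 Å at the path's end and C4-O1 measuring 1.45 Å at the end of the path.

One note on bonding: the charges and the Wiberg bond orders are from GFN2-xTB. The two new contacts carry C3-C5 with a bond order of 0.27 in the transition state and C4-O1 with a bond order of 0.19. The bonds that the partners bring show C3-C4 with a bond order of 1.69, C5-N8 with a bond order of 2.06 and N8-O1 with a bond order of 1.38.

Which partner gives up charge? As for charge, the substrate has given up electron density at the saddle point, and the fluorophenyl nitrile oxide has taken up electron density at the saddle point.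

How high is the climb to this structure? For the climb, the zero is the complex of both partners, with gas-phase electronic energy. The climb comes out as a barrier of 21.3 kcal/mol. One conformer and arrangement of the partners was followed, and a lower one is not ruled out.

Where does the step finish? On the product side we write down an energy change of -42.7 kcal/mol between the two end minima.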